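Start with the ring in which the bonds change: in the reaction `[CH:8]#[N+:5][NH-:2].CC(=O)O[C:1]1=[CH:9]CCC1>>CC(=O)O[C@:1]12CCC[C@H:9]1[CH:8]=[N:5][NH:2]2`, the reacting atoms C8, N5, N2, C1 and C9 form a ring of five atoms at the saddle point. As drawn, from left to right, this step is a 1,3-dipolar cycloaddition of a nitrile imine to an alkene.

What does each molecule bring to that ring? On one side you have `[CH:8]#[N+:5][NH-:2]`, a chain of three heavy atoms. C8 carries one hydrogen and is joined to N5 by a triple bond. N5 bears a formal positive charge and is joined by a single bond to N2, which carries one hydrogen and bears a formal negative charge. The two charges cancel, and the molecule as a whole is neutral.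

On the other side you have `CC(=O)O[C:1]1=[CH:9]CCC1`, a carbocycle of five atoms with one double bond, C9-C1. What sits at its two ends? C1 carries the single-bonded oxygen of an acetate ester and has no hydrogen, while C9 carries one hydrogen. Three methylene groups complete the carbocycle.

Which atoms pair up? C8 goes with C9, and N2 goes with C1. Two bonds form: C8-C9 forms, and N2-C1 forms. And what becomes of the multiple bonds? C8-N5 drops to a double bond, and C9-C1 drops to a single bond.

New in the product `CC(=O)O[C@:1]12CCC[C@H:9]1[CH:8]=[N:5][NH:2]2` is a second ring, which shares C9-C1 with the carbocycle. C1 now bears both the acetate oxygen and N2, C9 bears C8 beside its hydrogen, and both nitrogens are formally neutral.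

B3LYP-D3(BJ)/def2-SVP for energies, geometries and harmonic frequencies alike, ideal gases at 298.15 K and 1 atm each; in this class two molecules meet at the saddle point, and barriers count from the separated molecules. Added here are the changes in zero-point energy and thermal enthalpy and the entropy term, which is minus the temperature times the change in entropy. A correction of +13.9 kcal/mol leads from 2.5 kcal/mol in electronic energy to 16.4 kcal/mol in free energy. Two molecules become one unit at the saddle point, so free motion turns into vibration: the entropy term alone comes to +13.2 kcal/mol. 176 reactions counted for the class: a median correction of +13.2 kcal/mol, four in five between +12.5 kcal/mol and +14.3 kcal/mol; here it lies inside that range. A margin of 1.1 kcal/mol around the electronic barrier plus 13.2 kcal/mol took in at least four in five of these reactions: keep it for a further reaction. This reaction's own sum, 15.7 kcal/mol, misses the computed 16.4 kcal/mol by 0.7 kcal/mol: inside the margin.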